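`Fc1ccccc1[C:2]#[N+:7][S-:8].CC(C)(C)[C:1]#[CH:3]`

Two bonds have to be made, C2-C3 and S8-C1, and the drawing names nothing that breaks outright: `Fc1ccccc1[C:2]#[N+:7][S-:8].CC(C)(C)[C:1]#[CH:3]>>CC(C)(C)[c:1]1[s:8][n:7][c:2](-c2ccccc2F)[cH:3]1`. A sceptic checks each atom before granting that. In `Fc1ccccc1[C:2]#[N+:7][S-:8]`, C2 carries the fluorophenyl ring and a triple bond to N7, N7 bears the formal positive charge, and S8, attached to N7, bears the formal negative charge. In `[CH:3]#[C:1]C(C)(C)C`, C1 carries the tert-butyl group and a triple bond to C3, and C3 is the terminal carbon with its one hydrogen. On the right stands `CC(C)(C)[c:1]1[cH:3][c:2](-c2ccccc2F)[n:7][s:8]1`, which has a five-membered ring. Its atoms run S8, N7, C2, C3, C1 and back to S8. Of these, S8, N7 and C2 come from `Fc1ccccc1[C:2]#[N+:7][S-:8]`, while C3 and C1 come from `[CH:3]#[C:1]C(C)(C)C`. The fluorophenyl ring stays on C2, the tert-butyl group stays on C1, and the hydrogen stays on C3. The new bonds join the carbon bearing the fluorophenyl ring to the terminal carbon of the alkyne, and S8 to the carbon bearing the tert-butyl group. C2-N7 and C3-C1 are drawn as triple bonds on the left and stand as ring bonds on the right.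

The step drawn here, read from left to right, is a 1,3-dipolar cycloaddition of a nitrile sulfide to an alkyne.

Every number needs its terms. Unless something else is named, an energy here is an electronic energy at B3LYP-D3(BJ)/def2-SVP in the gas phase, and a barrier is counted from the complex of the two partners. Charges are IAO charges and bond orders are Wiberg bond orders in the IAO basis.

How high is the climb to the transition state? The calculation gives a barrier of 14.4 kcal/mol in electronic energy above the complex of the two partners at B3LYP-D3(BJ)/def2-SVP in the gas phase. Beside it stands a barrier of 17.1 kcal/mol in electronic energy above the complex of the two partners at ωB97M-V/def2-TZVP//B3LYP-D3(BJ)/def2-SVP in the gas phase.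

Where does that transition state lie? The transition state lies at 20% of the stretch of the path in which the bonds change. Judged by how far the bond changes have come, the transition state is early. The path runs in one stage.

At that point, how far apart stand C2 and C3, and S8 and C1? At 20% of the stretch of the path in which the bonds change the electronic energy at B3LYP-D3(BJ)/def2-SVP in the gas phase is 14.4 kcal/mol above the complex of the two partners, with C2-C3 at 2.24 Å (bond order 0.25), S8-C1 at 2.91 Å (0.19).

And on the other side of the transition state, what lengths and bond orders do C2-C3 and S8-C1 have? At 98% of the stretch of the path in which the bonds change the electronic energy at B3LYP-D3(BJ)/def2-SVP in the gas phase is 57.9 kcal/mol below the complex of the two partners, with C2-C3 at 1.47 Å (bond order 1.18), S8-C1 at 1.90 Å (1.07).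

At 98% of that stretch the path is not yet at its end: the energy there lies 12.7 kcal/mol above the minimum at the product end of the path. The step as a whole has a reaction energy of -70.6 kcal/mol in electronic energy between the minima at the two ends of the path at B3LYP-D3(BJ)/def2-SVP in the gas phase. On the same geometries the more reliable ωB97M-V/def2-TZVP gives this step a reaction energy of -79.0 kcal/mol.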